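Begin at the reactant end of the path, where two molecules stand: `Cl[C:5]#[N+:6][N-:1]c1ccccc1` and `C[C:4]#[C:8]SC`. In the first, a chlorine sits on C5, C5 is joined by a triple bond to N6, N6 is joined to N1, and N1 carries a phenyl ring. N6 bears the formal positive charge and N1 the formal negative one. In the second, C8 and C4 are joined by a triple bond; C8 carries a sulfur with a methyl group on it, and C4 carries a methyl group. As drawn, nothing links the two molecules yet.

Now hold this against the other end as drawn, `CS[c:8]1[c:4](C)[c:5](Cl)[n:6][n:1]1-c1ccccc1`: a ring of five atoms, C8, N1, N6, C5 and C4. What has to happen to get there? Two bonds form, C5-C4 and N1-C8. The substituents stay where they were: the chlorine on C5, the phenyl ring on N1, the sulfur group on C8, the methyl group on C4. C5-N6 and C4-C8, each drawn as a triple bond in the reactants, lie in the ring at the other end, and N6-N1 lies in that ring as well.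

As drawn, from left to right, this step is a 1,3-dipolar cycloaddition of a nitrile imine to an alkyne.

A drawing of the two ends tells what must change; it gives no height and no sequence. Three questions stay open, and each needs a number. Where along the path does the transition state lie? How high is it? Do the two new bonds change together, or one after the other?

Any number is worth only as much as its definition, and that has to be clear at the outset. For all that comes, energies are given in electronic energy at B3LYP-D3(BJ)/def2-SVP in the gas phase, unless something else is named, and a barrier is counted from the complex of the two partners. The bond orders are of Wiberg's kind, in the IAO basis.

What is there to look at in the molecule? The two gaps that the new bonds must close, between C5 and C4 and between N1 and C8, and the energy that goes with them. At 14% of the stretch of the path in which the bonds change the electronic energy at B3LYP-D3(BJ)/def2-SVP in the gas phase is 8.8 kcal/mol above the complex of the two partners, with C5-C4 at 2.34 Å (bond order 0.20), N1-C8 at 2.75 Å (0.11).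

How high is the obstacle as a whole? One method alone is thin evidence, and the height is worth asking for at two levels of theory. The climb comes out as an 8.8 kcal/mol barrier in electronic energy above the complex of the two partners at B3LYP-D3(BJ)/def2-SVP in the gas phase, and the calculation also gives a 12.4 kcal/mol barrier in electronic energy above the complex of the two partners at ωB97M-V/def2-TZVP//B3LYP-D3(BJ)/def2-SVP in the gas phase.

And where does the saddle point sit? The transition state comes at 14% of the stretch of the path in which the bonds change. What name does that position earn? Judged by how far the bond changes have come, the transition state is early.

A height says nothing about timing, so the new bonds need a separate look. Is there a sequence to them? Along the path C5-C4 changes before N1-C8. How wide is the gap between the two? C5-C4 is half changed at 38% of the stretch of the path in which the bonds change, and N1-C8 is half changed at 62% of that stretch. Does the profile break into parts along the way? The path has a single stage.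

What remains is a second look at the same two atom pairs, and at the energy beside them. At 97% of the stretch of the path in which the bonds change the electronic energy at B3LYP-D3(BJ)/def2-SVP in the gas phase is 83.2 kcal/mol below the complex of the two partners, with C5-C4 at 1.44 Å (bond order 1.21), N1-C8 at 1.44 Å (1.12). At 97% of that stretch the path is not yet at its end: the energy there lies 18.8 kcal/mol above the minimum at the product end of the path. The calculation gives a reaction energy of -102.0 kcal/mol in electronic energy between the minima at the two ends of the path at B3LYP-D3(BJ)/def2-SVP in the gas phase.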